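`[Pd+:3](<-[OH:1][B-:2](O)(O)[c:5]1sccc1)(<-[P:4](c1ccccc1)(c1ccccc1)c1ccccc1)[c:6]1c(n2c(c(C(=O)NCC3CCNCC3)c1)nc(C)c2)N`

The imidazopyridine on C6 stays in place across the whole step, and with it the amino group next to C6, the methyl on the imidazole ring and the amide arm that ends in a piperidine ring. Here is the step: `[Pd+:3](<-[OH:1][B-:2](O)(O)[c:5]1sccc1)(<-[P:4](c1ccccc1)(c1ccccc1)c1ccccc1)[c:6]1c(n2c(c(C(=O)NCC3CCNCC3)c1)nc(C)c2)N>>[Pd:3]([c:5]1cccs1)(<-[OH:1][B:2](O)O)(<-[P:4](c1ccccc1)(c1ccccc1)c1ccccc1)[c:6]1cc(c2nc(cn2c1N)C)C(=O)NCC1CCNCC1`. What happens here is the transmetalation of an aryl boronate to palladium. The group that moves is the thiophene ring, attached through C5. Both geometries and energies were computed with OrbMol v2, which is a neural network potential. On the metal, C6 holds one site and O1 another, and O1 links Pd3 to B2 in both drawings. Pd3 carries triphenylphosphine through P4. On the left, B2 holds the thiophene ring and hydroxy groups and carries the negative charge, while Pd3 carries the positive one. On the right, B2 holds only hydroxy groups and both charges are gone. The drawing leaves several things open. What stands opposite the arriving carbon? How far has the ring travelled at the top of the climb? Does O1 keep its hold on the metal? What happens to the shape at boron? Start with the ring. At the start C5 is bound to B2 and already reaches the fourth site on Pd3. At the saddle point C5 stands opposite P4, and O1 opposite C6. The angle P4-Pd3-C5 is 177° at the saddle and 173° in the form it reaches. Pd3-C5 measures 2.13 Å at the saddle, against 2.32 Å in the form it leaves and 2.03 Å in the form it reaches. In the form it leaves C5-B2 is 1.65 Å, at the saddle point 1.99 Å. In the form it leaves the angle C5-Pd3-O1 is 69°, at the saddle point 77°, in the form it reaches 86°. Now the oxygen link. Pd3-O1 goes from 2.13 Å in the form it leaves to 2.17 Å at the saddle. B2-O1 runs from 1.54 Å through 1.47 Å at the saddle to 1.41 Å. The sum of the three oxygen-boron-oxygen angles at B2 reads 342° at the transition state, against 330° in the form it leaves and 360° in the form it reaches. The bond Pd3-C5 is completed, and C5-B2 is lost. The potential was built to copy ωB97M-V with def2-TZVPD. Now for the energies at these same points. Barriers count from the starting minimum, in gas-phase electronic energy. The path passes through a saddle point 10.0 kcal/mol above the start. The path was traced from a single starting conformer. The second minimum sits 1.9 kcal/mol below the first, and the saddle stands behind it as a return barrier of 11.9 kcal/mol. The earlier and later steps of the cycle were left out.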